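How high is the barrier of `N[CH:5](C[C:3](O)=[O:4])[OH:8]>>N[C:5](C[CH:3](O)[OH:4])=[O:8]`, and how far does that number depend on the calculation behind it?

The bonds to make are C3-H5 and O4-H8, and the bonds to break are C5-H5 and O8-H8. The steps of one class all share one pattern of changing bonds between the same elements; in this step a carbon-hydrogen bond forms, a hydrogen-oxygen bond forms, a carbon-hydrogen bond breaks, a hydrogen-oxygen bond breaks, a carbon-oxygen single bond becomes a double bond and a carbon-oxygen double bond becomes a single bond; the members are steps that start from one molecule, taken from two public data sets and computed anew. In the steps of one class the same bonds change and the same ones share an atom; the members have at most 10 non-hydrogen atoms.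

Now let us read the drawing patiently, one end of the molecule at a time. The reactant is a neutral open chain of three carbons with seven non-hydrogen atoms, and it carries a carboxylic acid group at one end. C3 is the acid carbon: it is double-bonded to O4 and also bears a hydroxyl group. C3 and C5 are not bonded to each other, and one methylene carbon lies between them. C5 carries an amino group, the hydroxyl oxygen O8 with its hydrogen H8, and the hydrogen H5. H5 passes from carbon to carbon, and H8 passes from oxygen to oxygen. C5-O8 rises to a double bond, and C3-O4 drops to a single bond. At the saddle point the reacting atoms C3, H5, C5, O8, H8 and O4 form a ring of six atoms. New in the product are an amide group at C5, with O8 as its carbonyl oxygen, and a second hydroxyl group at C3, which now also bears the former H5.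

Gas phase, electronic energies, barriers from the minimum at the reactant end of the path; the geometries come from B3LYP-D3(BJ)/def2-SVP. Between B3LYP/def2-SVP and B3LYP-D3(BJ)/def2-SVP this step's barrier moves by -1.2 kcal/mol: from 54.3 kcal/mol to 53.1 kcal/mol. Eight of ten of the 80 steps of its class computed alike show a move between -1.2 kcal/mol and +0.1 kcal/mol, with a median of -0.5 kcal/mol: this step lies at the lower edge of that span. A small median move, -0.5 kcal/mol: the allowance is what to mind; for a next step of this class computed alike, add the class's median to its barrier at B3LYP/def2-SVP and allow 0.7 kcal/mol either way for the barrier at B3LYP-D3(BJ)/def2-SVP: the sum lay that near in eight of ten or more of the steps counted. On this step itself the barrier at B3LYP/def2-SVP lies 1.2 kcal/mol from the one at B3LYP-D3(BJ)/def2-SVP; the median added brings it to 53.8 kcal/mol, 0.7 kcal/mol away: within the allowance. This step belongs to the 80 steps counted.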